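Start with what sits around the reacting atoms in `Cl[CH2:3]/[CH:2]=[CH:5]\[CH:4]=[CH2:6]`. C3 is a saturated carbon that carries the chlorine and the hydrogen H3. Next to it runs a chain of four unsaturated carbons, C2, C5, C4 and C6, with double bonds drawn between C2 and C5 and between C4 and C6. C6 is the unsubstituted methylene end of that chain. The middle double bond is drawn cis, which puts both ends of the chain on one side of it.

In the product `Cl/[CH:3]=[CH:2]/[CH:5]=[CH:4]\[CH3:6]` the hydrogen has moved from one end to the other. H3-C3 breaks and H3-C6 forms. The double bonds shift along by one position: C3-C2 rises to a double bond, C2-C5 drops to a single bond, C5-C4 rises to a double bond, and C4-C6 drops to a single bond. C6 ends up as a methyl group, and the chlorine now stands on a double-bond carbon at the end of a diene. Nothing is added and nothing leaves; the whole step is one molecule rearranging.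

How high is the climb for such a hydrogen move, and how much does the answer depend on the method chosen? A word on conventions is needed here: barriers are counted from the reactant at its lowest located minimum; unless something else is named they are given in electronic energy, in the gas phase, at B3LYP-D3(BJ)/def2-SVP. For the geometry's own method the calculation gives a barrier of 33.1 kcal/mol in electronic energy above the reactant at its lowest located minimum at B3LYP-D3(BJ)/def2-SVP in the gas phase. The products come out with a reaction energy of -3.3 kcal/mol in electronic energy between the separate, relaxed molecules of the two sides at B3LYP-D3(BJ)/def2-SVP in the gas phase.

What happens if the functional is changed and the basis set is kept? According to the calculation, going from B3LYP-D3(BJ)/def2-SVP to ωB97X-D/def2-SVP//B3LYP-D3(BJ)/def2-SVP, in electronic energy in the gas phase, raises the barrier, counted from the reactant at its lowest located minimum, by 1.6 kcal/mol. That leaves a barrier of 34.7 kcal/mol in electronic energy above the reactant at its lowest located minimum at ωB97X-D/def2-SVP//B3LYP-D3(BJ)/def2-SVP in the gas phase, and for the two sides the calculation gives a reaction energy of -3.4 kcal/mol in electronic energy between the separate, relaxed molecules of the two sides at ωB97X-D/def2-SVP//B3LYP-D3(BJ)/def2-SVP in the gas phase.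

What does the third method, with its own functional and basis set, make of the same step? Here the calculation gives a barrier of 36.9 kcal/mol in electronic energy above the reactant at its lowest located minimum at ωB97M-V/def2-TZVP//B3LYP-D3(BJ)/def2-SVP in the gas phase. Against the geometry's own method, going from B3LYP-D3(BJ)/def2-SVP to ωB97M-V/def2-TZVP//B3LYP-D3(BJ)/def2-SVP, in electronic energy in the gas phase, raises the barrier, counted from the reactant at its lowest located minimum, by 3.8 kcal/mol. For the balance between starting material and product the calculation gives a reaction energy of -2.3 kcal/mol in electronic energy between the separate, relaxed molecules of the two sides at ωB97M-V/def2-TZVP//B3LYP-D3(BJ)/def2-SVP in the gas phase.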